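`C[C:5](=O)[O:2]/[C:8](C)=[C:7](/Br)[C:4](C(F)(F)F)=[O:3]>>C[C:5](=O)[O:3]/[C:4](C(F)(F)F)=[C:7](/Br)[C:8](C)=[O:2]`

The acetyl carbon C5 carries a methyl group and a doubly bonded oxygen, and its single bond to O2 ties it to the rest of the molecule. O2 stands on C8, which also bears a methyl group and is doubly bonded to C7. C7 bears a bromine atom and is joined by a single bond to C4. C4 carries a trifluoromethyl group and the doubly bonded O3. The reactant is an enol acetate with a trifluoromethyl ketone at the far end of its carbon chain, and the oxygen O3 of that ketone stands across the chain from the acetyl carbon. The acetyl group moves from O2 to O3: O3-C5 forms and O2-C5 breaks. In the same step, C4-C7 rises to a double bond and C8-O2 rises to a double bond, while O3-C4 drops to a single bond and C7-C8 drops to a single bond. The product is an isomeric enol acetate, in which C4 now bears the acetyloxy group and C8 is the carbon of a methyl ketone.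

The numbers of 35 reactions of our own computing, each, as drawn, a 1,5-shift of an acyl group between the two oxygens of an enol ester of a 1,3-dicarbonyl compound, stand together on a card (a summary in numbers, counted over reactions of one class) of this reaction's class; all of them start from an enol formate, acetate or other ester formed at the acetyl group of a 1,3-diketone, or an enol acetate formed at the formyl group of a 3-oxoaldehyde; their size: 14 to 23 non-hydrogen atoms in all. Energies are electronic energies at ωB97M-V/def2-TZVP//B3LYP-D3(BJ)/def2-SVP in the gas phase; a barrier counts from the minimum at the reactant end of the path. The barriers on the card centre on a median of 14.5 kcal/mol and, for eight of ten, stay between 12.4 kcal/mol and 16.6 kcal/mol. The card's test on itself: each member is left out in turn and given the median of the others; the mean absolute error is 1.1 kcal/mol, and 77% of the estimates lie within two kcal/mol. The card's estimate for this reaction, made without it, comes to 14.5 kcal/mol. The calculation on this reaction itself puts the barrier at 15.4 kcal/mol. This barrier lies inside the span in which eight of ten of the card's barriers lie. The estimate missed by 0.9 kcal/mol, too low; that is about as large as the card's mean error of 1.1 kcal/mol. At the saddle point, in eight of ten of the card's reactions O3-C5 measures between 1.67 Å and 1.78 Å; the card's estimate is 1.75 Å, the calculated length 1.78 Å; in eight of ten of the card's reactions O2-C5 measures between 1.68 Å and 1.80 Å; the card's estimate is 1.76 Å, the calculated length 1.79 Å.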